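Which bonds change in `C/[N:9]=[C:8](\C(F)(F)F)[CH-:3][N+:1]#[C:7]c1ccccc1Cl>>C[n:9]1[c:8](C(F)(F)F)[cH:3][n:1][c:7]1-c1ccccc1Cl`, and how does this step stand in energy? The step drawn here, read from left to right, is a ring closure of a C-imidoyl nitrile ylide to an imidazole. One bond has to be made, C7-N9, and none has to be broken outright. In the drawing, C8-N9 drops to a single bond and C3-C8 rises to a double bond. C7-N1 is a triple bond on the reactant side and a double bond on the product side. The reactant is an open chain with two formal charges, a minus on C3 and a plus on N1. One end of that chain is N9, the imine nitrogen, which carries a methyl group. The other end is C7, the carbon of the nitrile ylide unit, which carries a phenyl ring with a chlorine atom at the ortho position. C8, the imine carbon, carries the trifluoromethyl group, and C3 carries one hydrogen atom. The new bond joins these two ends of the chain. The product is a neutral imidazole, a five-membered ring made up of N1, C3, C8, N9 and C7, with both formal charges gone. The two reaction energies told here are taken between the reactant and the product, each at its lowest located minimum, as the product side's energy less the reactant side's; throughout this class one molecule becomes another; geometries, harmonic frequencies and energies are all computed at B3LYP-D3(BJ)/def2-SVP in the gas phase; free energies are for ideal gases at 298.15 K, each species at 1 atm; the entropy term of a correction is minus that temperature times the change of entropy, so a loss of entropy gives it a plus sign. This step has an electronic reaction energy of -61.9 kcal/mol; in free energy it stands at -55.5 kcal/mol: a correction of +6.4 kcal/mol. This correction is made of +2.1 kcal/mol in zero-point energy and thermal enthalpy and +4.3 kcal/mol in the entropy term. Class aside, over 17,607 computed steps in which one molecule becomes another, none larger than 26 non-hydrogen atoms, the correction has a median of +0.1 kcal/mol, and four in five lie between -1.6 kcal/mol and +3.1 kcal/mol; so the rule by the count of molecules reads, for a step of no known class: its electronic reaction energy unchanged, with 3.0 kcal/mol as the margin. Narrowed to this class (77 counted steps) the median correction is +4.9 kcal/mol and four in five fall between +3.8 kcal/mol and +5.8 kcal/mol; this step lies over that range. The class's own rule puts the reaction energy in free energy of a further step of the class at its electronic reaction energy plus 4.9 kcal/mol, margin 1.1 kcal/mol, and at least four in five of the counted corrections lie that near the median; a margin here is on the correction alone, not on the reaction energy's own accuracy. Here the rule by the count of molecules leaves -61.9 kcal/mol as it stands, and the calculation gives -55.5 kcal/mol: a gap of 6.4 kcal/mol, outside that rule's margin of 3.0 kcal/mol. By the class's rule the estimate is -61.9 kcal/mol plus 4.9 kcal/mol, or -57.0 kcal/mol: a gap of 1.5 kcal/mol to the computed -55.5 kcal/mol, outside that rule's margin of 1.1 kcal/mol; on this step the class's rule is the closer of the two. B3LYP-D3(BJ)/def2-SVP puts this step's electronic reaction energy too high: on the same geometries ωB97M-V/def2-TZVP gives -71.0 kcal/mol.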